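A: Two bonds change in `c1ccc(-c2cccc[c:6]2[N+:8]#[C-:4])cc1>>c1ccc(-c2cccc[c:6]2[C:4]#[N:8])cc1`: C6-C4 forms and C6-N8 breaks.

B: What stays as it is?

A: C4 and N8 remain joined by a triple bond on both sides, and the phenyl ring on the carbon next to C6 appears unchanged. On the left, N8 is the atom attached to the ring and C4 is the outer atom; on the right, C4 is attached and N8 is the outer atom. The left side carries a formal positive charge on N8 and a formal negative charge on C4, and the right side shows neither. So the two-atom unit stays whole and turns end for end on C6. The step drawn here, read from left to right, is a rearrangement of an isocyanide to a nitrile.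

B: Where was the geometry found?

A: The saddle point and the minima on both sides were optimised at B3LYP-D3(BJ)/def2-SVP in gas phase. Every other level here is a single point on those structures.

B: So nothing is reoptimised when the level changes?

A: Right. The atoms stay where B3LYP-D3(BJ)/def2-SVP placed them, and only the energy is evaluated anew.

B: Then the open questions. How high is the saddle point above the reactant? How much energy separates the two sides? And how far do those two numbers differ from level to level?

A: We begin with the level of the geometry. Here energies are given in electronic energy at B3LYP-D3(BJ)/def2-SVP in the gas phase, unless something else is named, and a barrier is counted from the reactant at its lowest located minimum. For the saddle point, the calculation gives a barrier of 42.2 kcal/mol in electronic energy above the reactant at its lowest located minimum at B3LYP-D3(BJ)/def2-SVP in the gas phase. The two sides come out with a reaction energy of -19.4 kcal/mol in electronic energy between the separate, relaxed molecules of the two sides at B3LYP-D3(BJ)/def2-SVP in the gas phase.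

B: Now exchange one basis set for another. What does B3LYP-D3(BJ)/6-31G(d) give?

A: The step now has a barrier of 39.1 kcal/mol in electronic energy above the reactant at its lowest located minimum at B3LYP-D3(BJ)/6-31G(d)//B3LYP-D3(BJ)/def2-SVP in the gas phase. Its two sides have a reaction energy of -21.6 kcal/mol in electronic energy between the separate, relaxed molecules of the two sides at B3LYP-D3(BJ)/6-31G(d)//B3LYP-D3(BJ)/def2-SVP in the gas phase. Going from B3LYP-D3(BJ)/def2-SVP to B3LYP-D3(BJ)/6-31G(d)//B3LYP-D3(BJ)/def2-SVP, in electronic energy in the gas phase, lowers the barrier, counted from the reactant at its lowest located minimum, by 3.1 kcal/mol.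

B: Keep that basis set. What comes from B3LYP/6-31G(d)?

A: This time the step has a barrier of 38.7 kcal/mol in electronic energy above the reactant at its lowest located minimum at B3LYP/6-31G(d)//B3LYP-D3(BJ)/def2-SVP in the gas phase. For the two sides there is a reaction energy of -21.9 kcal/mol in electronic energy between the separate, relaxed molecules of the two sides at B3LYP/6-31G(d)//B3LYP-D3(BJ)/def2-SVP in the gas phase. Going from B3LYP-D3(BJ)/def2-SVP to B3LYP/6-31G(d)//B3LYP-D3(BJ)/def2-SVP, in electronic energy in the gas phase, lowers the barrier, counted from the reactant at its lowest located minimum, by 3.6 kcal/mol.

B: One level remains, with another functional and another basis set. What stands there?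

A: The saddle point comes out with a barrier of 38.5 kcal/mol in electronic energy above the reactant at its lowest located minimum at ωB97X-D/6-311+G(d,p)//B3LYP-D3(BJ)/def2-SVP in the gas phase. The two sides have a reaction energy of -21.1 kcal/mol in electronic energy between the separate, relaxed molecules of the two sides at ωB97X-D/6-311+G(d,p)//B3LYP-D3(BJ)/def2-SVP in the gas phase. Going from B3LYP-D3(BJ)/def2-SVP to ωB97X-D/6-311+G(d,p)//B3LYP-D3(BJ)/def2-SVP, in electronic energy in the gas phase, lowers the barrier, counted from the reactant at its lowest located minimum, by 3.7 kcal/mol.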